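`CC(C)[C:3]#[N+:8][O-:7].C[C:2](Cl)=[CH2:5]>>CC(C)[C:3]1=[N:8][O:7][CH2:5][C@:2]1(C)Cl`

`CC(C)[C:3]#[N+:8][O-:7].C[C:2](F)=[CH2:5]>>CC(C)[C:3]1=[N:8][O:7][CH2:5][C@:2]1(C)F`

One class holds both reactions shown: taken from left to right as drawn, either one is a 1,3-dipolar cycloaddition of a nitrile oxide to an alkene.

The single change between the two structures is the halogen on C2: a chlorine atom in the chloro member, a fluorine atom in the fluoro member. On the left-hand side of each reaction stand two separate molecules. One is the same in both members: the nitrile oxide, in which C3 carries an isopropyl group and is triply bonded to N8, with N8 bonded to O7; N8 bears a formal positive charge and O7 a formal negative charge. The other is an alkene with a C2-C5 double bond, where C2 carries a methyl group and the halogen and C5 is a terminal methylene. On the right-hand side of each reaction stands one molecule, with a five-membered ring of C3, N8, O7, C5 and C2. Two bonds form: C3-C2 and O7-C5. C3-N8 drops to a double bond and C2-C5 drops to a single bond. No bond between these atoms is gone outright; the formal charges on N8 and O7 are gone. C2 bears the halogen on both sides, and C2 is one of the atoms whose bonds change; on the right-hand side it is a ring atom, bonded to C3 and C5.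

A reaction energy is, for both members, the difference between the separate, relaxed molecules of the two sides, left-hand side subtracted from right-hand side; two reaction energies within 1.0 kcal/mol of each other are too close to call; otherwise the more negative one is named as the lower; what is compared throughout is the electronic reaction energy in the gas phase; structures are not part of the comparison: reactants and products are those optimised at B3LYP-D3(BJ)/def2-SVP for both levels.

For the reaction energy at B3LYP-D3(BJ)/def2-SVP the calculation returns -41.3 kcal/mol for the chloro member and -39.3 kcal/mol for the fluoro member: a difference of 2.0 kcal/mol, and the chloro member lies lower.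

The chloro member's reaction energy at ωB97M-V/def2-TZVP amounts to -46.2 kcal/mol, the fluoro member's to -45.4 kcal/mol; the two differ by 0.8 kcal/mol: too close to call.

On paper, the fluoro member's reaction forwards and the chloro member's backwards add up to an exchange, whose energy is the fluoro member's reaction energy less the chloro member's.

The chloro member's reaction energy shifts by -4.9 kcal/mol between B3LYP-D3(BJ)/def2-SVP and ωB97M-V/def2-TZVP; the fluoro member's shifts by -6.1 kcal/mol; the difference was +2.0 kcal/mol and becomes +0.8 kcal/mol: a change of 1.2 kcal/mol.

For this class the count runs over 865 pairs, which draw on 961 reactions: a pair's difference changes by a median of 0.5 kcal/mol, against 7.1 kcal/mol for a reaction energy alone, both as sizes; in eight pairs out of ten the change is 1.1 kcal/mol or less; ranking is possible at B3LYP-D3(BJ)/def2-SVP for 624 pairs: at ωB97M-V/def2-TZVP the ranking comes out the same in 542, opposite in none, too close to call in 82; this pair is part of that count.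

If the pair is a new one of this class, the difference at B3LYP-D3(BJ)/def2-SVP is kept as the estimate at ωB97M-V/def2-TZVP, with 1.1 kcal/mol either way covering eight cases out of ten; of the 624 ranked pairs the ranking survives in 542; the 0.5 kcal/mol of a difference compares with 7.1 kcal/mol for a reaction energy on its own: at least double; what is measured is the change of level, not the error of either level.

Held against that rule, this pair's difference changes by 1.2 kcal/mol, outside the rule's 1.1 kcal/mol; the chloro member lies lower at B3LYP-D3(BJ)/def2-SVP, while at ωB97M-V/def2-TZVP no lower member can be named.

How often such an estimate holds was counted on some computed cases of the class; for further cases it may hold less often.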